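`F/[CH:4]=[CH:5]/[CH:9]=[CH2:8].O=C/[CH:7]=[CH:6]/C(F)(F)F>>O=C[C@@H:7]1[C@@H:4](F)[CH:5]=[CH:9][CH2:8][C@H:6]1C(F)(F)F`

`F/[CH:4]=[CH:5]/[CH:9]=[CH2:8].CC/[CH:6]=[CH:7]/C=O>>CC[C@@H:6]1[CH2:8][CH:9]=[CH:5][C@H:4](F)[C@H:7]1C=O`

As drawn, from left to right, either reaction is a Diels-Alder reaction.

Both the trifluoromethyl member and the ethyl member start from one and the same diene, a chain of four carbons in the order C4, C5, C9, C8, with double bonds at C5-C4 and C8-C9 and a fluorine on C4; C8 is the methylene end. Each dienophile is an unsaturated aldehyde whose double bond joins C6 and C7, with the formyl group on C7. In both reactions two bonds form, C8-C6 and C4-C7, and they link the termini of the diene to the two carbons of the dienophile. No bond breaks. C6-C7, C5-C4 and C8-C9 each drop to a single bond, and C9-C5 rises to a double bond. The one group that is changed stands on C6, directly on an atom that takes up a new bond: a trifluoromethyl group in the trifluoromethyl member, an ethyl group in the ethyl member. The formyl group and the fluorine sit on C7 and C4, the two atoms of the other new bond. Each product is a cyclohexene, a ring of six atoms running C4, C5, C9, C8, C6, C7, with its double bond at C9-C5. In it, C7 lies between C4 and C6, and these three ring carbons are stereocentres.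

A gap is called only where it is larger than 1.0 kcal/mol; the kind of energy and the medium stay the same throughout: electronic energy, in the gas phase; the zero of both barriers is the separated molecules; both levels use one set of geometries, optimised at B3LYP-D3(BJ)/def2-SVP.

At B3LYP-D3(BJ)/def2-SVP, the trifluoromethyl member has a barrier of 5.7 kcal/mol and the ethyl member one of 11.6 kcal/mol: the trifluoromethyl member has the lower barrier, by 5.9 kcal/mol.

At B3LYP-D3(BJ)/def2-TZVP the calculation gives 11.4 kcal/mol for the trifluoromethyl member and 16.2 kcal/mol for the ethyl member: the two lie 4.8 kcal/mol apart, and the trifluoromethyl member has the lower barrier.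

Set against B3LYP-D3(BJ)/def2-SVP, B3LYP-D3(BJ)/def2-TZVP moves the trifluoromethyl member's barrier by +5.7 kcal/mol and the ethyl member's by +4.6 kcal/mol; the gap between the two, counted as the ethyl member's barrier less the trifluoromethyl member's, changes from +5.9 kcal/mol to +4.8 kcal/mol, by 1.1 kcal/mol.

Over 3,505 counted pairs, made of 3,749 reactions of this class, a single barrier moves by a median of 4.1 kcal/mol, the gap of a pair by a median of 0.3 kcal/mol, signs left aside; eight of ten gaps stay within 0.7 kcal/mol; among the 2,051 pairs with a called gap at B3LYP-D3(BJ)/def2-SVP the order is the same at B3LYP-D3(BJ)/def2-TZVP for 1,809, the other way round for 2 and too close to call for 240; this pair is one of those counted.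

When a further pair of the class is taken up, what the gap is at B3LYP-D3(BJ)/def2-SVP serves as the estimate at B3LYP-D3(BJ)/def2-TZVP, and eight of ten stay within 0.7 kcal/mol of that; a barrier by itself moves by 4.1 kcal/mol in the median, at least twice as far as a gap (0.3 kcal/mol); the 0.7 kcal/mol comes from the spread of the gaps' moves and says nothing of the error of either level.

Worked on this pair: a move of 1.1 kcal/mol, beyond the allowance of 0.7 kcal/mol; the order of the two holds, with the trifluoromethyl member the lower at B3LYP-D3(BJ)/def2-SVP as at B3LYP-D3(BJ)/def2-TZVP.

How often such an estimate holds was counted on some computed cases of the class; for further cases it may hold less often.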